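What separates the barriers that two kinds of calculation give for this step, and what do I allow for on a next step of its class?

Begin with the groups at the reacting atoms, as drawn in `CC1(C)[C@@H](C=O)[C@H:2]2[N:1]=[N:9][C@@H:6]1[CH:4]=[N:3]2>>CC1(C)[C@@H](C=O)[CH:2]=[N:3][CH:4]=[CH:6]1.[N:9]#[N:1]`: C2 and C6 each bear one hydrogen, the ring carbon next to C2 carries the aldehyde group, and the ring carbon next to C6 carries two methyl groups. As drawn, from left to right, this step is a retro-Diels-Alder loss of dinitrogen from the bicyclic adduct of an azine and an alkene.

The reactant `CC1(C)[C@H:6]2[CH:4]=[N:3][C@H:2]([N:1]=[N:9]2)[C@@H]1C=O` has three bridges of two atoms each between C2 and C6: N1 and N9 joined by a double bond, N3 and C4 joined by a double bond, and the two substituted ring carbons joined by a single bond. C6-N9 and N1-C2 break. N9-N1 rises to a triple bond, and the two nitrogen atoms leave as dinitrogen, `N#N`. The other product, `CC1(C)[CH:6]=[CH:4][N:3]=[CH:2][C@@H]1C=O`, is a six-membered ring with one nitrogen atom. In it, C2-N3 rises to a double bond, N3-C4 drops to a single bond and C6-C4 rises to a double bond.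

Barriers from the reactant at its lowest located minimum, in electronic energy, in the gas phase, on geometries optimised at B3LYP-D3(BJ)/def2-SVP. From B3LYP-D3(BJ)/def2-SVP to ωB97M-V/def2-TZVP this step's barrier goes from 9.0 kcal/mol to 12.4 kcal/mol: by +3.4 kcal/mol. The 376 steps of its class computed alike show +3.3 kcal/mol in the median for that change, eight of ten between +2.8 kcal/mol and +3.8 kcal/mol: this step lies inside that span. What carries over to a next step computed alike is the barrier at B3LYP-D3(BJ)/def2-SVP plus the class's median, with an allowance of 0.5 kcal/mol, as an estimate of the barrier at ωB97M-V/def2-TZVP: in the class itself that held for eight of ten or more of the steps. Left as it stands, this step's 9.0 kcal/mol at B3LYP-D3(BJ)/def2-SVP lies 3.4 kcal/mol from its barrier at ωB97M-V/def2-TZVP; adding the median gives 12.3 kcal/mol and leaves 0.1 kcal/mol: within the allowance. This step belongs to the 376 steps counted.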